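I start with what is drawn. One reactant is `C[N-:9][N+:4]#[C:2]C(F)(F)F`. C2 carries the trifluoromethyl group and is triply bonded to N4. N4 has the formal positive charge. N9 has the formal negative charge and a methyl group. The other reactant is `CO[CH:6]=[CH2:5]`. C6 bears the methoxy group. C5 is a plain methylene end.

Now the product, `CO[C@@H:6]1[C:2](C(F)(F)F)=[N:4][N:9](C)[CH2:5]1`. I read off the changes. C2-C6 forms. N9-C5 forms. That makes two new bonds, and the drawn product has a ring of five atoms. C6-C5 drops to a single bond. C2-N4 goes from triple to double as drawn. So the carbon with the methoxy group ends up next to the carbon with the trifluoromethyl group. At the saddle point the reacting atoms form a ring of five atoms. Good, the step is clear to me.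

How high is the barrier? And how does that number depend on the level named with it? I fix the convention before any energy: the level is B3LYP-D3(BJ)/def2-SVP in the gas phase and the energies are given in electronic energy, unless something else is named; a barrier is counted from the separated molecules. On its own geometries, the calculation finds a barrier of 4.6 kcal/mol in electronic energy above the separated molecules at B3LYP-D3(BJ)/def2-SVP in the gas phase. The step ends with a -65.3 kcal/mol reaction energy in electronic energy between the separate, relaxed molecules of the two sides at B3LYP-D3(BJ)/def2-SVP in the gas phase.

Every other level is a single point on the same set of optimised structures. I take them one name at a time.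

What does the Minnesota level say? I get a barrier of 9.3 kcal/mol in electronic energy above the separated molecules at M06-2X/6-311+G(d,p)//B3LYP-D3(BJ)/def2-SVP in the gas phase. For the shift, set against B3LYP-D3(BJ)/def2-SVP, M06-2X/6-311+G(d,p)//B3LYP-D3(BJ)/def2-SVP raises the barrier, counted from the separated molecules, by 4.7 kcal/mol, both in electronic energy in the gas phase. Its value for the whole step is a -69.3 kcal/mol reaction energy in electronic energy between the separate, relaxed molecules of the two sides at M06-2X/6-311+G(d,p)//B3LYP-D3(BJ)/def2-SVP in the gas phase.

Next come the two levels that share a basis set. One of them yields a barrier of 10.5 kcal/mol in electronic energy above the separated molecules at ωB97M-V/def2-TZVP//B3LYP-D3(BJ)/def2-SVP in the gas phase. Here set against B3LYP-D3(BJ)/def2-SVP, ωB97M-V/def2-TZVP//B3LYP-D3(BJ)/def2-SVP raises the barrier, counted from the separated molecules, by 5.9 kcal/mol, both in electronic energy in the gas phase. Across the step it has a -68.6 kcal/mol reaction energy in electronic energy between the separate, relaxed molecules of the two sides at ωB97M-V/def2-TZVP//B3LYP-D3(BJ)/def2-SVP in the gas phase.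

One level remains. For the step as a whole it returns a -65.5 kcal/mol reaction energy in electronic energy between the separate, relaxed molecules of the two sides at ωB97X-D/def2-TZVP//B3LYP-D3(BJ)/def2-SVP in the gas phase. Its single points put the saddle point at a barrier of 12.1 kcal/mol in electronic energy above the separated molecules at ωB97X-D/def2-TZVP//B3LYP-D3(BJ)/def2-SVP in the gas phase. As for the shift, set against B3LYP-D3(BJ)/def2-SVP, ωB97X-D/def2-TZVP//B3LYP-D3(BJ)/def2-SVP raises the barrier, counted from the separated molecules, by 7.5 kcal/mol, both in electronic energy in the gas phase.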